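`C/[CH:4]=[N+:6](/C)[O-:3].C[C:5](C)=[N:7]CC#N`

Two bonds have to be made, C4-C5 and O3-N7, and none has to break: C4-N6 drops to a single bond, and C5-N7 drops to a single bond. The reaction as drawn is `C/[CH:4]=[N+:6](/C)[O-:3].C[C:5](C)=[N:7]CC#N>>C[C@@H:4]1[N:6](C)[O:3][N:7](CC#N)[C:5]1(C)C`. The step drawn here, read from left to right, is a 1,3-dipolar cycloaddition of a nitrone to an imine. This way round is one of two ways in which these two partners could add; calculation alone does not settle which way such partners take in an experiment.

Take the partners atom by atom. In the nitrone, C4 carries a methyl group and a hydrogen and is double-bonded to N6. N6 carries a methyl group and O3, with a formal positive charge on N6 and a formal negative charge on O3. In the imine, C5 carries two methyl groups and is double-bonded to N7, and N7 carries the cyanomethyl group. The cyano group at the end of that chain stands outside the bonds drawn as changing.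

The drawn product has a five-membered ring of two carbons, two nitrogens and one oxygen, and it carries no formal charges. Going round that ring, O3 links N6 to N7, and the new C4-C5 bond closes it. C4 keeps its hydrogen and its methyl group, C5 keeps both methyl groups, and N6 keeps its methyl group. Each of C4, C5, O3 and N7 gains one new neighbour, and N6 gains none.

The transition state on this path has the exo shape: the cyanomethyl group on N7 points away from N6, the dipole's middle atom. The path has a single stage. Here the level is B3LYP-D3(BJ)/def2-SVP in the gas phase, energies are told in electronic energy and a barrier is measured from the complex of the two partners, save where something else is named. Bond orders are Wiberg bond orders in the IAO basis.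

The pairs to look at are C4 with C5 and O3 with N7: the point at 50% of the stretch of the path in which the bonds change has an electronic energy at B3LYP-D3(BJ)/def2-SVP in the gas phase of 34.3 kcal/mol above the complex of the two partners, with 1.98 Å for C4-C5 (bond order 0.50), 2.12 Å for O3-N7 (0.32).

Where does the transition state lie? 54% of the stretch of the path in which the bonds change lies before the transition state.

How high does it stand? The climb to it comes out as a 34.7 kcal/mol barrier in electronic energy above the complex of the two partners at B3LYP-D3(BJ)/def2-SVP in the gas phase. Beside that stands a 38.6 kcal/mol barrier in electronic energy above the complex of the two partners at ωB97M-V/def2-TZVP//B3LYP-D3(BJ)/def2-SVP in the gas phase.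

How far have the two forming bonds come at that saddle point? At the transition state the two forming bonds stand, on average, at 50% of their change in bond order; under 40% counts as early and over 60% as late, so it is central; the per cent of the stretch measures something else, the place on the way.

How do C4-C5 and O3-N7 stand at the close of the stretch? The point at 99% of the stretch of the path in which the bonds change has an electronic energy at B3LYP-D3(BJ)/def2-SVP in the gas phase of 23.5 kcal/mol above the complex of the two partners, with 1.59 Å for C4-C5 (bond order 0.92), 1.56 Å for O3-N7 (0.85). At 99% of that stretch the path is not yet at its end: the energy there lies 2.2 kcal/mol above the minimum at the product end of the path. The step carries a 21.3 kcal/mol reaction energy in electronic energy between the minima at the two ends of the path at B3LYP-D3(BJ)/def2-SVP in the gas phase.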